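The forecaster thought of the two-carbon bridge before anything else. The step as drawn runs `c1cc([C:1]2=[CH:6][C@@H:5]3O[C@H:4]2[CH:9]=[CH:7]3)co1>>[CH:7]#[CH:9].c1cc(-[c:1]2[cH:4]o[cH:5][cH:6]2)co1`. As drawn, from left to right, this step is a retro-Diels-Alder loss of an alkyne from a 7-oxanorbornadiene to a furan. On the left, C7 and C9 make up that bridge, a double bond tied to the ring by the single bonds C4-C9 and C5-C7. An oxygen links C4 and C5, and C1 carries a furan ring. On the right stand the alkyne and two joined furan rings. C4-C9 and C5-C7 both break.

The forecaster reasoned that both bonds would go in one roughly synchronous motion. It reasoned that the new furan ring would make the loss of the bridge far easier than in an all-carbon bicycle. The forecaster thought that the departing alkyne would stand against this, since it would carry no electron-withdrawing group. The forecaster assumed that the furan ring at C1 should lower the barrier by delocalising the transition state. The forecaster concluded with one definite figure for the barrier. The forecaster expected C4-C9 to be marginally longer than C5-C7, because C4 would stand next to the substituted C1. By the transition state, C7-C9 should be on its way to a triple bond. The forecaster concluded that such a structure should lie neither near the reactant nor near the product, and so should be central.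

What has to be known to test any of this? Energies come before geometry here. What follows is electronic energy at ωB97X-D/def2-SVP on geometries from B3LYP-D3(BJ)/def2-SVP in the gas phase wherever nothing else is named, with each barrier counted from the reactant at its lowest located minimum. How do the two sides of the step compare? Between them lies a reaction energy in electronic energy between the separate, relaxed molecules of the two sides at ωB97X-D/def2-SVP//B3LYP-D3(BJ)/def2-SVP in the gas phase that comes to 19.8 kcal/mol. And how high is the climb to the saddle point? On the geometries optimised at B3LYP-D3(BJ)/def2-SVP, the saddle point's and those of the minima on both sides, the barrier in electronic energy above the reactant at its lowest located minimum in the gas phase comes to 38.1 kcal/mol at B3LYP-D3(BJ)/def2-SVP, 36.7 kcal/mol at B3LYP-D3(BJ)/def2-TZVP, 39.9 kcal/mol at M06-2X/6-311+G(d,p), 43.9 kcal/mol at ωB97X-D/6-311+G(d,p) and 44.5 kcal/mol at ωB97X-D/def2-SVP. The blind forecast of 33.0 kcal/mol for the barrier in electronic energy above the reactant at its lowest located minimum at ωB97X-D/def2-SVP//B3LYP-D3(BJ)/def2-SVP in the gas phase was 11.5 kcal/mol too low.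

Which distances belong to that saddle point? Take the bond at C4: the optimised structures have C4-C9 measuring 1.55 Å at the reactant end of the path and C4-C9 measuring 2.10 Å at the transition state. The forecast of 2.25 Å for C4-C9 was 0.15 Å too long, which counts as a hit. The bond at C5 is the other unknown, with C5-C7 measuring 1.55 Å at the reactant end of the path and C5-C7 measuring 2.22 Å at the transition state. The forecast of 2.20 Å for C5-C7 was 0.02 Å too short, which counts as a hit. Setting the two side by side, C5-C7 at the transition state, 2.22 Å, is longer than C4-C9, 2.10 Å. The forecast that C4-C9 would be the longer of the two does not hold.

Does the path pause anywhere on the way? Along the path the bonds change in one stage. Still to be settled is how far each bond has come, and for that a definition is needed. By bond order is meant the Wiberg bond order in the IAO basis, by charge the IAO charge, at B3LYP-D3(BJ)/def2-SVP. The two bonds that break stand with C4-C9 with a bond order of 0.42 at the transition state and C5-C7 with a bond order of 0.37. Around the ring, the same structure has C4-C1 with a bond order of 1.25, C6-C5 with a bond order of 1.34 and C1-C6 with a bond order of 1.47. The bridge itself comes with C7-C9 with a bond order of 2.49. Does charge shift on the bridge carbons? The calculation has C7 with a charge of -0.15 e at the reactant end of the path and C7 with a charge of -0.23 e at the transition state. Beside these stand C9 with a charge of -0.16 e at the reactant end of the path and C9 with a charge of -0.21 e at the transition state. What remains is the position of the saddle point along the path. Counted as a share of the way, C4-C9 has covered 57% of the way to its product bond order, and C5-C7 has covered 62% of the way to its product bond order. The two breaking bonds have made 60% of their change in bond order on average. The blind forecast that the transition state would be central holds: this is a central transition state.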